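The ring in which the bonds change holds four atoms at the saddle point of the step `C[CH:3]([NH2:4])[CH:2](N)[O:5]N>>C[CH:3]([O:5]N)[CH:2](N)[NH2:4]`: C2, C3, N4 and O5. In this step a carbon-nitrogen bond forms, a carbon-oxygen bond forms, a carbon-nitrogen bond breaks and a carbon-oxygen bond breaks; the steps of its class, steps that start from one molecule, taken from two public data sets and computed anew, all share this pattern of bonds between the same elements. For the class it counts which bonds change and which of them share an atom, nothing else in the molecule; no member has more than 9 non-hydrogen atoms. The reactant is a single open-chain molecule of seven non-hydrogen atoms, built on a chain of three carbon atoms. Each of its three nitrogen atoms carries two hydrogens, and no atom carries a formal charge. One end of the chain is a methyl group, bonded to C3. C3 is the middle carbon of the chain; it bears one hydrogen and the amino group of N4. C2 stands at the other end of the chain and bears one hydrogen, an unlabelled amino group and O5. O5 has two neighbours, C2 and a terminal amino nitrogen, and with that nitrogen it forms an aminooxy group. In the reactant, C2 therefore carries two heteroatoms, one nitrogen and one oxygen, and C3 carries one, a nitrogen. The reacting atoms N4 and O5 stand on neighbouring carbons and exchange them in this single step: C2-O5 breaks and C3-N4 breaks. The product has C2-N4 and C3-O5 as its new bonds: C2 now bears two amino groups, and C3 bears the aminooxy group through O5. Measured from the minimum at the reactant end of the path, the two barriers share one level, B3LYP-D3(BJ)/def2-SVP, which also gave geometries and harmonic frequencies; the gas counts as ideal, 1 atm, 298.15 K; in this class one molecule passes through the saddle point. A Gibbs free energy of activation adds to the electronic barrier the changes in zero-point energy, thermal enthalpy and, times minus the temperature, entropy. -4.0 kcal/mol: that is the correction of this step, whose barrier is 75.5 kcal/mol in electronic energy and 71.5 kcal/mol in free energy. Four in five of 104 counted steps of the class show a correction from -5.5 kcal/mol to -2.4 kcal/mol, median -4.1 kcal/mol; this step's correction lies inside that range. Taking 4.1 kcal/mol off the electronic barrier of each of these steps gave the one in free energy to within 1.7 kcal/mol in at least four cases in five: the margin to keep. 75.5 kcal/mol less 4.1 kcal/mol leaves 71.4 kcal/mol; computed: 71.5 kcal/mol; the gap, 0.1 kcal/mol, lies inside the margin.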